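A: `C[CH:9]=[O:7].C[CH:13]=[N+:3]=[N-:5]>>C[CH:9]1[O:7][N:5]=[N:3][CH:13]1C` is the first reaction and `C[C:6]([OH:12])=[C:4](C)C.O=[C:15]=[NH:11]>>C[C:6](=[O:12])[C:4](C)(C)[C:15](=O)[NH2:11]` is the second reaction.

B: Take the first reaction. Begin with the carbonyl group on C9.

A: The aldehyde is `C[CH:9]=[O:7]`: C9 carries a methyl group and a hydrogen, and O7 is its carbonyl oxygen. Its partner is diazoethane, `C[CH:13]=[N+:3]=[N-:5]`. C13 carries a methyl group and a hydrogen as well, and from it the chain runs through N3 to N5. The drawing puts a formal plus on N3 and a formal minus on N5.

B: Name the bonds that change at O7 and at C9.

A: O7-N5 forms, and C9-C13 forms. C9-O7 drops to a single bond, and C13-N3 drops to a single bond. As drawn, N3 and N5 keep their double bond between them.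

B: Now the end point, with N5 bonded to O7.

A: The product is `C[CH:9]1[O:7][N:5]=[N:3][CH:13]1C`, a ring of five atoms, with C9, O7, N5, N3 and C13 in that order around it. Both formal charges have gone, and each ring carbon keeps its methyl group and its hydrogen. The ring holds a carbon-carbon single bond, an oxygen-nitrogen single bond and a nitrogen-nitrogen double bond.

B: Give me the transition state, with O7 and C13 in it.

A: At the transition state the reacting atoms form a ring of five atoms, the labelled ones of the drawing. Each barrier is counted from the separated molecules; all stand at ωB97M-V/def2-TZVP on geometries from B3LYP-D3(BJ)/def2-SVP in the gas phase. Temperature 298.15 K; zero-point and thermal terms from a frequency calculation at B3LYP-D3(BJ)/def2-SVP. From electronic energy to free energy, the first reaction's barrier in kcal/mol reads 12.5 (electronic energy), 14.8 (zero-point energy added), 13.6 (enthalpy), 27.3 (free energy, harmonic, 1 atm), 25.6 (free energy, low modes after Grimme, 1 M).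

B: Now the second reaction. Begin with the hydroxyl group.

A: The enol is `C[C:6]([OH:12])=[C:4](C)C`: C6 carries a methyl group and the hydroxyl group, made of O12 and H12, and a double bond joins C6 to C4. C4 carries two methyl groups. The partner is isocyanic acid, `O=[C:15]=[NH:11]`, in which C15 stands between an oxygen and N11, with a double bond to each, and N11 bears a hydrogen of its own.

B: Follow H12 from O12.

A: O12-H12 breaks and N11-H12 forms, so H12 passes from oxygen to nitrogen. C4-C15 forms. C4-C6 drops to a single bond, C6-O12 rises to a double bond, and C15-N11 drops to a single bond.

B: Now C4 in the product.

A: The product is `C[C:6](=[O:12])[C:4](C)(C)[C:15](=O)[NH2:11]`. C4 now holds four carbons: its two methyl groups, C6 and C15. C6 has become a ketone carbon, with O12 as its carbonyl oxygen and its methyl group still in place. C15 has become the carbon of an amide group, and N11 bears two hydrogens, the former H12 among them. The drawing ends as an open chain.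

B: Count the ring at the transition state, with H12 in it.

A: The reacting atoms form a ring of six atoms there: C6, O12, H12, N11, C15 and C4. The barrier of the second reaction, kind by kind, in kcal/mol: 13.3 (electronic energy), 14.4 (with zero-point energy), 13.1 (enthalpy), 26.9 (free energy, harmonic, 1 atm), 25.0 (free energy, low modes after Grimme, 1 M). From 1 atm to 1 M both free-energy barriers fall by 1.9 kcal/mol at 298.15 K (RT ln 24.46): in each reaction two molecules become one saddle point. Apart from the standard state, the last step moves the first reaction's barrier by +0.2 and the second's by 0.0 kcal/mol: the low modes' treatment after Grimme.

B: Set the drawings beside each other, starting from the methyl groups and the new carbon-carbon bonds.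

A: Each reaction as drawn makes one new carbon-carbon bond. With the aldehyde that bond is C9-C13. With the enol it is C4-C15. A ring stands at the end of the first reaction, an open chain at the end of the second. All hydrogens of the first reaction sit on carbon, on the methyl groups and on C9 and C13. In the second reaction the methyl groups carry hydrogens too, and O12 and N11 carry the others. Set beside each other as drawn, one or more of the bonds that form or break in the second reaction end at a hydrogen atom, in the first reaction none does; both start from two molecules and end as one; the two are paired because their electronic barriers lie within 5.0 kcal/mol, their heavy atoms within three, they share no molecule and are not of one class. The two barriers lie within 1.0 kcal/mol of each other at both ends of the series, in electronic energy and in free energy (low modes after Grimme, 1 M). Step by step, the first reaction's barrier less the second's changes by +1.2 with zero-point energy, by +0.1 on the way to enthalpy, by -0.1 on the way to free energy and by +0.2 kcal/mol in the last step: together +1.4 kcal/mol, from -0.8 kcal/mol in electronic energy to +0.6 kcal/mol in free energy (low modes after Grimme, 1 M); a plus raises the first reaction's barrier against the second's. Of the four steps zero-point energy moves the gap most; among pairs of this kind (a hydrogen at the changing bonds in one reaction alone; both from two molecules to one) chosen as this one is, computed alike, in which one step leads at all, it is that step in 57 of every 100. Zero-point energy shifts the second reaction's barrier by +1.1 and the first reaction's by +2.3 kcal/mol; the lower of the two steps is the second reaction's.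

B: O12-H12, which breaks, sits in the hydroxyl group on C6 of the enol.

A: As drawn, the first reaction starts with eight bonds to hydrogen, the second with eleven. The first reaction has eight modes above 2,500 cm-1 in the two separate molecules and eight at the saddle point; the second has eleven and ten; in both the first count equals the number of bonds to hydrogen atoms; the second reaction has one such mode fewer at its saddle point and one bond to hydrogen that breaks, O12-H12; the first reaction has none fewer and none that breaks. Of the two zero-point steps the modes above 2,500 cm-1 give -0.1 in the first reaction and -5.4 kcal/mol in the second, the lower in the second reaction; all other modes together give +2.4 in the first and +6.5 kcal/mol in the second. In the second reaction all other modes together give more than the modes above 2,500 cm-1 take. As in 67 of 100 pairs of this kind, the reaction with a hydrogen among the atoms whose bonds form or break has the lower zero-point step; this share is counted over all pairs of the kind, and asks only which zero-point step is the lower.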